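`C[S@@:3](=[O:1])[CH2:2][CH2:8]C=O`

One change only: the group on C8 is formyl in one member and trifluoroacetyl in the other. The carbonyl carbon attached to C8 carries a hydrogen in the first and a trifluoromethyl group in the second. Everything else stays as drawn. The formyl member runs as `C[S@@:3](=[O:1])[CH2:2][CH2:8]C=O>>C[S:3][OH:1].O=C[CH:8]=[CH2:2]`, and the trifluoroacetyl member runs as `C[S@@:3](=[O:1])[CH2:2][CH2:8]C(=O)C(F)(F)F>>C[S:3][OH:1].O=C(C(F)(F)F)[CH:8]=[CH2:2]`.

Reading the drawings: H8 moves from C8 to O1, so H8-O1 forms and H8-C8 breaks. C2-S3 breaks as well, O1-S3 drops to a single bond, and C8-C2 rises to a double bond. The sulfur keeps its methyl group and leaves with O1 and H8 attached. The varied group therefore sits directly on a reacting atom, one that gives up H8 and ends up doubly bonded to C2.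

Questions to carry along. What does swapping the group do to the barrier? Does H8-C8, the bond on the changed atom, look any different at the transition state? Does H8-O1? And what about C2-S3, which sits one atom along from C8?

Energies come next. Unless something else is named, an energy here is an electronic energy at ωB97M-V/def2-TZVP on geometries from B3LYP-D3(BJ)/def2-SVP in the gas phase, and a barrier is counted from the reactant at its lowest located minimum. Going from the formyl member to the trifluoroacetyl member lowers the barrier in electronic energy above the reactant at its lowest located minimum at ωB97M-V/def2-TZVP//B3LYP-D3(BJ)/def2-SVP in the gas phase by 2.1 kcal/mol, from 22.2 kcal/mol to 20.1 kcal/mol.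

Now the two transition states, bond by bond, starting at C8. Bond orders are Wiberg bond orders in the IAO basis, at B3LYP-D3(BJ)/def2-SVP. The formyl member shows lengths of 1.19 Å for H8-O1 and 1.46 Å for H8-C8 and 2.08 Å for C2-S3 at the transition state of the formyl member, and the trifluoroacetyl member shows lengths of 1.20 Å for H8-O1 and 1.45 Å for H8-C8 and 2.04 Å for C2-S3 at the transition state of the trifluoroacetyl member. The two members are about the same in the H8-O1 distance, the H8-C8 distance, the mean share of their change in bond order that the three forming and breaking bonds have made and the synchronicity, all at the transition state.

Then C2-S3, the other breaking bond. C2-S3 at the transition state of the trifluoroacetyl member, 2.04 Å, is shorter than that bond at the transition state of the formyl member, 2.08 Å.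

How do the three bonds stand against each other inside each member? For the formyl case, at the transition state of the formyl member, H8-C8 and H8-O1 are about equally far along, and at the transition state of the formyl member, H8-O1 is further along than C2-S3. Same question for the other one: at the transition state of the trifluoroacetyl member, H8-C8 and H8-O1 are about equally far along, and H8-O1 is further along than C2-S3 at the transition state of the trifluoroacetyl member.

Where along the path does each saddle point sit? The transition state is central in both members.

Now the far end of the step. Each reaction gives `CSO` plus an alkene that keeps its carbonyl group on C8: `C=CC=O` for the formyl member and `C=CC(=O)C(F)(F)F` for the trifluoroacetyl member. The reaction energy in electronic energy between the separate, relaxed molecules of the two sides at ωB97M-V/def2-TZVP//B3LYP-D3(BJ)/def2-SVP in the gas phase for the formyl member, 17.4 kcal/mol, is lower than that for the trifluoroacetyl member, 19.1 kcal/mol.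

Last, one more look at the barriers, this time from the geometry step. The barrier in electronic energy above the reactant at its lowest located minimum at B3LYP-D3(BJ)/def2-SVP in the gas phase for the formyl member, 13.7 kcal/mol, and that for the trifluoroacetyl member, 13.3 kcal/mol, are about the same.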